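Let us start with what the drawing tells you. The reactant is `CC/C(C)=N\NO`, and with labels it reads `C/[C:5](=[N:4]/[NH:9]O)[CH2:3]C`. Look at C5. It carries a methyl group, it carries the ethyl group through the methylene carbon C3, and it is joined by a double bond to N4. What sits on the other side of N4? The nitrogen N9, which holds a hydroxyl group and the hydrogen H9. Those are the five atoms you need.

Now read the products. One is ethane, `C[CH3:3]`. The other is `C[C-:5]=[N+:4]=[N:9]O`, drawn with a negative formal charge on C5 and a positive one on N4. Which bonds must change to get there? The ethyl group has to leave its carbon, so C3-C5 breaks. The hydrogen has to leave its nitrogen, so N9-H9 breaks. The hydrogen ends up on the methylene carbon, so C3-H9 forms. In the drawing N9-N4 rises to a double bond. Count the reacting atoms around: C3, C5, N4, N9, H9. At the saddle point they form a ring of five atoms.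

The geometries, that of the saddle point and those of the minima on both sides, were optimised at B3LYP-D3(BJ)/def2-SVP. Every other level you will hear about is a single point on those geometries. Two questions are open. How high is the barrier for this step? And how much does the number move when the level changes?

A convention comes before any energy: barriers are counted from the minimum at the reactant end of the path; unless something else is named they are given in electronic energy, in the gas phase, at B3LYP-D3(BJ)/def2-SVP.

At the geometry's own level the calculation gives a barrier of 79.1 kcal/mol in electronic energy above the minimum at the reactant end of the path at B3LYP-D3(BJ)/def2-SVP in the gas phase. What do you get with the dispersion term left away? The calculation gives a barrier of 78.3 kcal/mol in electronic energy above the minimum at the reactant end of the path at B3LYP/def2-SVP//B3LYP-D3(BJ)/def2-SVP in the gas phase. Next in line, the calculation gives a barrier of 86.4 kcal/mol in electronic energy above the minimum at the reactant end of the path at M06-2X/def2-TZVP//B3LYP-D3(BJ)/def2-SVP in the gas phase. For the fourth of the levels the calculation gives a barrier of 85.7 kcal/mol in electronic energy above the minimum at the reactant end of the path at ωB97M-V/def2-TZVP//B3LYP-D3(BJ)/def2-SVP in the gas phase.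

Where does the step end in energy? Take the levels in the same order. The calculation gives a reaction energy in electronic energy between the minima at the two ends of the path at B3LYP-D3(BJ)/def2-SVP in the gas phase that comes to 36.8 kcal/mol. Then you have a reaction energy in electronic energy between the minima at the two ends of the path at B3LYP/def2-SVP//B3LYP-D3(BJ)/def2-SVP in the gas phase that comes to 34.6 kcal/mol. After that you have a reaction energy in electronic energy between the minima at the two ends of the path at M06-2X/def2-TZVP//B3LYP-D3(BJ)/def2-SVP in the gas phase that comes to 42.2 kcal/mol. The list closes with a reaction energy in electronic energy between the minima at the two ends of the path at ωB97M-V/def2-TZVP//B3LYP-D3(BJ)/def2-SVP in the gas phase that comes to 42.6 kcal/mol.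

Now back to the barriers, and to the second question. How large is each shift against the geometry's own level? Set against B3LYP-D3(BJ)/def2-SVP, B3LYP/def2-SVP//B3LYP-D3(BJ)/def2-SVP moves the barrier, counted from the minimum at the reactant end of the path, by 0.8 kcal/mol, which counts as about the same, both in electronic energy in the gas phase. Set against B3LYP-D3(BJ)/def2-SVP, M06-2X/def2-TZVP//B3LYP-D3(BJ)/def2-SVP raises the barrier, counted from the minimum at the reactant end of the path, by 7.3 kcal/mol, both in electronic energy in the gas phase. Set against B3LYP-D3(BJ)/def2-SVP, ωB97M-V/def2-TZVP//B3LYP-D3(BJ)/def2-SVP raises the barrier, counted from the minimum at the reactant end of the path, by 6.5 kcal/mol, both in electronic energy in the gas phase.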